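`N#Cc1ccc([C:3]([C:7]2=[C:5]([CH3:8])CCC2)=[O:9])cc1`

Two bonds to settle by label: H8-O9 forms and H8-C8 breaks, in `N#Cc1ccc([C:3]([C:7]2=[C:5]([CH3:8])CCC2)=[O:9])cc1>>N#Cc1ccc(/[C:3](=[C:7]2\CCC[C:5]2=[CH2:8])[OH:9])cc1`. As drawn, from left to right, this step is a [1,5] sigmatropic shift of hydrogen from a methyl group, cis to the carbonyl group, to the oxygen of an enone or enal, giving a dienol.

The left side, `[CH3:8][C:5]1=[C:7]([C:3](=[O:9])c2ccc(C#N)cc2)CCC1`, is a ketone on a cyclopentene ring. Its carbonyl group is C3 and O9, and the ring's double bond joins C5 and C7. C7 is the ring carbon attached to C3. C5, its neighbour in the ring, bears the methyl group C8, and H8 is one of the three hydrogens on that methyl group. The chain from C8 to O9 runs through C5, C7 and C3, five heavy atoms in all, and H8 passes from one end of that chain to the other.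

The right side, `[CH2:8]=[C:5]1CCC/[C:7]1=[C:3](/[OH:9])c1ccc(C#N)cc1`, is an isomer of the ketone, a dienol built on a cyclopentane ring. The former H8 now sits on O9 as the hydrogen of a hydroxyl group, and C8 is a methylene end with two hydrogens. C8-C5 rises to a double bond. C7-C3 rises to a double bond. C5-C7 drops to a single bond. C3-O9 drops to a single bond. The ring holds no double bond on this side, and C5 and C7 each carry one pointing out of it.

At C3 there is a para-cyanophenyl group on both sides. C8 bears nothing but hydrogens. As drawn, O9 and C5 stand on the same side of the C7-C3 double bond.

Energies, geometries and harmonic frequencies alike come from B3LYP-D3(BJ)/def2-SVP, gas phase; the class is one in which one molecule becomes another; both reaction energies are differences between the reactant and the product, each at its lowest located minimum, product side less reactant side. This step's reaction energy is 10.6 kcal/mol in electronic energy and 11.3 kcal/mol with zero-point energy: a correction of +0.7 kcal/mol. Zero-point energy is what vibrations hold even at absolute zero; as many molecules leave as entered, and what changes is how stiff the vibrations are. Over all 14,077 computed steps in which one molecule becomes another, whatever their class, none larger than 26 non-hydrogen atoms, around a median of 0.0 kcal/mol, four in five of the corrections lie from -0.9 kcal/mol to +1.8 kcal/mol; where no class is known, nothing is added to the electronic reaction energy; keep a margin of 1.8 kcal/mol. In this one class 153 steps are counted: median correction +0.8 kcal/mol, four fifths of them between +0.5 kcal/mol and +1.0 kcal/mol; this step's own correction lies inside that range. With the class known, add 0.8 kcal/mol to a further step's electronic reaction energy to get the one with zero-point energy, with a margin of 0.3 kcal/mol, that range's farthest reach from its median; the margins told here describe the correction's spread, not the reaction energy's accuracy. Here the rule by the count of molecules leaves 10.6 kcal/mol as it stands, and the calculation gives 11.3 kcal/mol: a gap of 0.7 kcal/mol, inside that rule's margin of 1.8 kcal/mol. By the class's median, 10.6 kcal/mol plus 0.8 kcal/mol, the estimate for this step is 11.4 kcal/mol: a gap of 0.1 kcal/mol to the computed 11.3 kcal/mol, inside the class's margin of 0.3 kcal/mol; of the two the class's rule lands nearer.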